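How far along its path does the saddle point of this step lie, `FC(F)(F)[C:6]#[N+:5][S-:8].C1C[C:4](=[O:7])C1>>FC(F)(F)[C:6]1=[N:5][S:8][C:4]2(CCC2)[O:7]1`, and does it go with the other steps of its kind?

Let us start with the bonds, and take them label by label. C6-O7 forms, and S8-C4 forms: these are the two new bonds. C6-N5, drawn as a triple bond, drops to a double bond. O7-C4, drawn as a double bond, drops to a single bond. No bond breaks outright, then: two bonds are new, and two existing bonds lose order.

Next, look at what each molecule is and what sits on these atoms. The molecule on the left is a nitrile sulfide. Its reacting chain runs from C6 through N5 to S8, with a formal positive charge on N5 and a formal negative charge on S8. C6 bears a trifluoromethyl group, and S8 is the end of the chain, with nothing further attached. The molecule on the right is cyclobutanone, a four-membered carbon ring with a carbonyl group. Its carbonyl carbon is C4, its carbonyl oxygen is O7, and C4 sits between two methylene groups of the ring.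

The step drawn here, read from left to right, is a 1,3-dipolar cycloaddition of a nitrile sulfide to a carbonyl group.

Now follow the atoms through the drawing, one at a time. The two partners join at both ends of the chain: the carbon end, C6, takes up the oxygen O7, and the sulfur end, S8, takes up the carbon C4. The product holds a five-membered ring, and a four-membered ring shares one carbon with it. Going round the new ring, you meet C6, N5, S8, C4, O7, and then C6 again. C6 now carries the trifluoromethyl group, a double bond to N5 and a single bond to O7. C4 is the shared carbon: it carries O7, S8 and its two methylene neighbours from the old ring. The formal charges on N5 and S8 are gone in the product as drawn. Those are the structures; now for the path that joins them, traced from the saddle point down to both ends.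

Counted from the complex of the two partners, the energies are electronic, at B3LYP-D3(BJ)/def2-SVP in the gas phase; how far a bond has come is measured by the share made of its change in Wiberg bond order from end to end of the path. This step's barrier is 13.3 kcal/mol and its reaction energy -27.6 kcal/mol. The saddle point in numbers: C6-O7 1.87 Å (bond order 0.36) and S8-C4 2.76 Å (bond order 0.27). There the two forming bonds have come 31% of their way on the mean; in its class, 56 steps computed alike, the median is 32% and eight of ten lie between 29% and 34%: this step lies inside that span. Up to a reaction energy of -23.5 kcal/mol, their median, these steps make up the more downhill half, with saddle points at a median of 31%; the other half at 32%: within a point of each other: in this class the two halves do not part; this step is of the more downhill half. The 154 classes computed alike, cut in three by their median reaction energies: in the most downhill third (-108.0 kcal/mol to -35.0 kcal/mol) the classes' saddle points lie at a median of 26%, in the middle third at 39%, in the third at the uphill end (-10.0 kcal/mol to +38.3 kcal/mol) at 51%; this step's class, at -23.5 kcal/mol, is of the middle third; for related steps textbooks know this direction, the more downhill the earlier the saddle point, as the Hammond postulate. Eight of ten or more of the steps of this step's class keep within 3 points of its median; allow for as much on a next step of the class. B3LYP-D3(BJ)/def2-SVP puts this step's reaction energy too high: on the same geometries ωB97M-V/def2-TZVP gives -38.7 kcal/mol. At ωB97M-V/def2-TZVP the median reaction energy for this step's class would be about -36 kcal/mol in place of -23.5 kcal/mol.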